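`C/[CH:6]=[CH:7]\[CH:5]=[CH2:2].C/[N:1]=[CH:9]/c1ccoc1`

Exam question: how high is the barrier of this step at each level of theory, and how far does each level stand from the level at which the geometry was found?

The ring in which the bonds change has six atoms at the saddle point, C6, C7, C5, C2, N1 and C9, in the step `C/[CH:6]=[CH:7]\[CH:5]=[CH2:2].C/[N:1]=[CH:9]/c1ccoc1>>C[C@@H:6]1[CH:7]=[CH:5][CH2:2][N:1](C)[C@@H:9]1c1ccoc1`. In the diene, C6 bears a methyl group and C2 is a methylene end. In the heterodienophile, N1 bears a methyl group and C9 bears the furan ring. Reading the two sides, C6-C9 forms and C2-N1 forms, and these are the two new bonds. C7-C5 rises to a double bond. C6-C7 drops to a single bond, C5-C2 drops to a single bond, and C9-N1 drops to a single bond. The step drawn here, read from left to right, is a hetero-Diels-Alder reaction of a diene with a heterodienophile.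

The saddle point and the minima on both sides were optimised at B3LYP-D3(BJ)/def2-SVP, and every other level here is a single point on those geometries. Two questions stay open. What barrier does each level give for this saddle point, and what reaction energy for these two sides?

Unless something else is named, an energy here is an electronic energy at B3LYP-D3(BJ)/def2-SVP in the gas phase and a barrier is counted from the separated molecules. The level of the geometry itself starts the series, with a barrier of 21.4 kcal/mol above the separated molecules, in electronic energy at B3LYP-D3(BJ)/def2-SVP in the gas phase. Take the dispersion term off, and the calculation arrives at a barrier of 33.0 kcal/mol above the separated molecules, in electronic energy at B3LYP/def2-SVP//B3LYP-D3(BJ)/def2-SVP in the gas phase. With the dispersion term back in place, the basis sets come one after another. The first of them brings a barrier of 22.4 kcal/mol above the separated molecules, in electronic energy at B3LYP-D3(BJ)/6-31G(d)//B3LYP-D3(BJ)/def2-SVP in the gas phase. The second brings a barrier of 26.0 kcal/mol above the separated molecules, in electronic energy at B3LYP-D3(BJ)/def2-TZVP//B3LYP-D3(BJ)/def2-SVP in the gas phase. Two levels with other functionals remain. One of them comes out with a barrier of 25.3 kcal/mol above the separated molecules, in electronic energy at M06-2X/6-31G(d)//B3LYP-D3(BJ)/def2-SVP in the gas phase. The other comes out with a barrier of 23.1 kcal/mol above the separated molecules, in electronic energy at PBE0-D3(BJ)/def2-TZVP//B3LYP-D3(BJ)/def2-SVP in the gas phase.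

Now the two ends of the path, in the same order of levels. The level of the geometry has a -27.9 kcal/mol reaction energy between the separate, relaxed molecules of the two sides, in electronic energy at B3LYP-D3(BJ)/def2-SVP in the gas phase. With the dispersion term taken off, the calculation has a -16.7 kcal/mol reaction energy between the separate, relaxed molecules of the two sides, in electronic energy at B3LYP/def2-SVP//B3LYP-D3(BJ)/def2-SVP in the gas phase. The two further basis sets bring a -26.7 kcal/mol reaction energy between the separate, relaxed molecules of the two sides, in electronic energy at B3LYP-D3(BJ)/6-31G(d)//B3LYP-D3(BJ)/def2-SVP in the gas phase, and then a -20.0 kcal/mol reaction energy between the separate, relaxed molecules of the two sides, in electronic energy at B3LYP-D3(BJ)/def2-TZVP//B3LYP-D3(BJ)/def2-SVP in the gas phase. The other two functionals come out with a -34.2 kcal/mol reaction energy between the separate, relaxed molecules of the two sides, in electronic energy at M06-2X/6-31G(d)//B3LYP-D3(BJ)/def2-SVP in the gas phase, and then a -31.1 kcal/mol reaction energy between the separate, relaxed molecules of the two sides, in electronic energy at PBE0-D3(BJ)/def2-TZVP//B3LYP-D3(BJ)/def2-SVP in the gas phase.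

What remains is the distance of each barrier from the level of the geometry. What does the dispersion term contribute on its own? At B3LYP-D3(BJ)/def2-SVP, in electronic energy, the D3(BJ) dispersion term lowers the barrier, counted from the separated molecules, by 11.6 kcal/mol. For the basis set, set against B3LYP-D3(BJ)/def2-SVP, B3LYP-D3(BJ)/def2-TZVP//B3LYP-D3(BJ)/def2-SVP raises the barrier, counted from the separated molecules, by 4.6 kcal/mol; both barriers are in electronic energy in the gas phase. For the next functional, set against B3LYP-D3(BJ)/def2-SVP, M06-2X/6-31G(d)//B3LYP-D3(BJ)/def2-SVP raises the barrier, counted from the separated molecules, by 3.9 kcal/mol; both barriers are in electronic energy in the gas phase. For the final level of the series, set against B3LYP-D3(BJ)/def2-SVP, PBE0-D3(BJ)/def2-TZVP//B3LYP-D3(BJ)/def2-SVP raises the barrier, counted from the separated molecules, by 1.7 kcal/mol; both barriers are in electronic energy in the gas phase.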